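Student: What has to change in the bonds of `CC(=O)[N-:9]/[N+:5](C)=[N:6]/C.CO[C:4](C)=[CH2:7]>>CO[C@@:4]1(C)[N:9](C(C)=O)[N:5](C)[N:6](C)[CH2:7]1`?

Tutor: Two bonds have to be made, N6-C7 and N9-C4, and the double bonds N6-N5 and C7-C4 each drop to a single bond. The step drawn here, read from left to right, is a 1,3-dipolar cycloaddition of an azimine to an alkene. Take the azimine, `C/[N:6]=[N+:5](\C)[N-:9]C(C)=O`, as a chain of three nitrogens. N9 at one end carries the formal negative charge and an acetyl group. N5 in the middle carries the formal positive charge and a methyl group. N6 at the other end carries a methyl group. The alkene, `[CH2:7]=[C:4](C)OC`, has two unlike ends: C4 carries a methoxy group and a methyl group, and C7 is a methylene end with two hydrogens. The product, `CO[C@:4]1(C)[CH2:7][N:6](C)[N:5](C)[N:9]1C(C)=O`, is a neutral five-membered ring of C4, N9, N5, N6 and C7, with its three nitrogens in a row. C4 is a stereocentre there, bearing the methoxy group, the methyl group, N9 and C7, and the product is drawn as one enantiomer.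

Every barrier here is an electronic energy at B3LYP-D3(BJ)/def2-SVP; no structure was relaxed in a solvent model: each such model acts on the gas-phase geometries as they are; a barrier is counted from the separated molecules. This step has a barrier of 5.9 kcal/mol in the gas phase and one of 9.7 kcal/mol in a conductor-like polarizable continuum model of acetonitrile: a change of +3.8 kcal/mol. Taking the 203 counted steps of the class together, the barrier shifts by a median of +4.1 kcal/mol, in eight of ten steps by +1.7 kcal/mol to +6.3 kcal/mol; this step is one of the counted; it lies within that span. When a further step of the class is taken up, the barrier in the gas phase plus 4.1 kcal/mol serves as the estimate of the one in the conductor-like model of acetonitrile; the margin that goes with the estimate is 2.4 kcal/mol, the farthest that the span runs from its median; such a margin leaves the continuum model's own error aside; at 2.4 kcal/mol the margin is over half of the median's 4.1 kcal/mol: the rule says which way the barrier shifts rather than how far. Taking this step as the case, 5.9 kcal/mol plus 4.1 kcal/mol is 10.0 kcal/mol, beside 9.7 kcal/mol computed in the conductor-like model of acetonitrile, so that 0.3 kcal/mol lies between the two, inside the margin; with nothing added the gap would be 3.8 kcal/mol. With the geometries unchanged, a better level, ωB97M-V/def2-TZVP, gives this step a gas-phase barrier of 14.4 kcal/mol.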